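Start with the bonds that have to change in `C[C:7]1=[N+:4]([O-:9])CCC1.C/[CH:5]=[CH:2]/C(F)(F)F>>C[C@@:7]12CCC[N:4]1[O:9][C@H:5](C)[C@H:2]2C(F)(F)F`. Here C7-C2 and O9-C5 have to form, while C7-N4 and C2-C5 each drop to a single bond. What are the two molecules like? In `C[C:7]1=[N+:4]([O-:9])CCC1`, C7 carries a methyl group and is doubly bonded to the positively charged N4, and N4 also carries the negatively charged O9. In the alkene `C/[CH:5]=[CH:2]/C(F)(F)F`, C5 carries a methyl group and C2 carries the trifluoromethyl group.

Is that the only pairing of ends? You can also join the ends the other way round, as in `C[C:7]1=[N+:4]([O-:9])CCC1.C/[CH:5]=[CH:2]/C(F)(F)F>>C[C@:7]12CCC[N:4]1[O:9][C@H:2](C(F)(F)F)[C@H:5]2C`, and then C7-C5 and O9-C2 are the bonds that form. Compare the two products. In `C[C@H:5]1[O:9][N:4]2CCC[C@@:7]2(C)[C@@H:2]1C(F)(F)F`, O9 is bonded to the methyl-bearing carbon, and in `C[C@@H:5]1[C@@H:2](C(F)(F)F)[O:9][N:4]2CCC[C@:7]12C`, O9 is bonded to the carbon with the trifluoromethyl group.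

That is the first fork. The second goes by name: each pairing comes with an endo and an exo transition state. Endo and exo go by the alkene's methyl group here, and not by its trifluoromethyl group. You now have four paths to follow: the endo methyl-bearing carbon at oxygen path, the endo methyl-bearing carbon at carbon path, the exo methyl-bearing carbon at oxygen path and the exo methyl-bearing carbon at carbon path. How far have the new bonds come in each? How high is each barrier? Which pairing and which shape show the lowest one?

Take the oxygen pairing in its endo form. By bond order is meant the Wiberg bond order in the IAO basis, at B3LYP-D3(BJ)/def2-SVP. Here C7-C2 stands at 38% of its change in bond order at the transition state of the endo methyl-bearing carbon at oxygen path, and O9-C5 stands at 46% of its change in bond order. On average the two forming bonds stand at 42% of their change in bond order.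

What does the exo form show? C7-C2 stands at 38% of its change in bond order at the transition state of the exo methyl-bearing carbon at oxygen path, and O9-C5 stands at 47% of its change in bond order. On average the two forming bonds stand at 43% of their change in bond order.

Now turn to the carbon pairing, endo form. Here C7-C5 stands at 45% of its change in bond order at the transition state of the endo methyl-bearing carbon at carbon path, and O9-C2 stands at 41% of its change in bond order. On average the two forming bonds stand at 43% of their change in bond order.

And its exo form? C7-C5 stands at 45% of its change in bond order at the transition state of the exo methyl-bearing carbon at carbon path, and O9-C2 stands at 39% of its change in bond order. On average the two forming bonds stand at 42% of their change in bond order.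

How evenly do the two new bonds of each path move? The oxygen pairing has a synchronicity of 0.91 at the transition state of the endo methyl-bearing carbon at oxygen path and a synchronicity of 0.90 at the transition state of the exo methyl-bearing carbon at oxygen path. The carbon pairing has a synchronicity of 0.95 at the transition state of the endo methyl-bearing carbon at carbon path and a synchronicity of 0.92 at the transition state of the exo methyl-bearing carbon at carbon path. As for the place on the path, the transition state is central in all four paths.

How high are the barriers, then? What follows is electronic energy at ωB97M-V/def2-TZVP on geometries from B3LYP-D3(BJ)/def2-SVP in the gas phase, with each barrier counted from the separated molecules, wherever nothing else is named. In the calculation, in rising order of the barrier in electronic energy above the separated molecules at ωB97M-V/def2-TZVP//B3LYP-D3(BJ)/def2-SVP in the gas phase: the exo methyl-bearing carbon at oxygen path, 9.9 kcal/mol; the endo methyl-bearing carbon at oxygen path, 13.8 kcal/mol; the endo methyl-bearing carbon at carbon path, 15.8 kcal/mol, and the exo methyl-bearing carbon at carbon path, 16.7 kcal/mol, about the same. The four paths span a range of 6.8 kcal/mol between the lowest and the highest value of the barrier in electronic energy above the separated molecules at ωB97M-V/def2-TZVP//B3LYP-D3(BJ)/def2-SVP in the gas phase in the series.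

Set the two shapes of the oxygen pairing side by side. The exo methyl-bearing carbon at oxygen path is favoured over the endo methyl-bearing carbon at oxygen path, of the paths computed, and the barrier in electronic energy above the separated molecules at ωB97M-V/def2-TZVP//B3LYP-D3(BJ)/def2-SVP in the gas phase of the exo methyl-bearing carbon at oxygen path lies 3.9 kcal/mol below that of the endo methyl-bearing carbon at oxygen path. Now look across to the carbon pairing. Here the barrier in electronic energy above the separated molecules at ωB97M-V/def2-TZVP//B3LYP-D3(BJ)/def2-SVP in the gas phase of the endo methyl-bearing carbon at carbon path lies 5.9 kcal/mol above that of the exo methyl-bearing carbon at oxygen path. For its exo form, the barrier in electronic energy above the separated molecules at ωB97M-V/def2-TZVP//B3LYP-D3(BJ)/def2-SVP in the gas phase of the exo methyl-bearing carbon at carbon path lies 6.8 kcal/mol above that of the exo methyl-bearing carbon at oxygen path.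

What about the products? Computed, in rising order of the reaction energy in electronic energy between the separate, relaxed molecules of the two sides at ωB97M-V/def2-TZVP//B3LYP-D3(BJ)/def2-SVP in the gas phase: the exo methyl-bearing carbon at oxygen path, -30.9 kcal/mol; the endo methyl-bearing carbon at carbon path, -29.4 kcal/mol, and the endo methyl-bearing carbon at oxygen path, -29.4 kcal/mol, and the exo methyl-bearing carbon at carbon path, -28.7 kcal/mol, about the same.

The optimisation behind the geometries has barriers of its own. For the oxygen pairing these are a 4.5 kcal/mol barrier in electronic energy above the separated molecules at B3LYP-D3(BJ)/def2-SVP in the gas phase on the exo methyl-bearing carbon at oxygen path and an 8.0 kcal/mol barrier in electronic energy above the separated molecules at B3LYP-D3(BJ)/def2-SVP in the gas phase on the endo methyl-bearing carbon at oxygen path. For the carbon pairing they are a 10.1 kcal/mol barrier in electronic energy above the separated molecules at B3LYP-D3(BJ)/def2-SVP in the gas phase on the endo methyl-bearing carbon at carbon path and a 10.4 kcal/mol barrier in electronic energy above the separated molecules at B3LYP-D3(BJ)/def2-SVP in the gas phase on the exo methyl-bearing carbon at carbon path.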